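`C=[C:7]([N:5]=[C:2](O)O)[NH2:1]`

C2-N1 is the new bond to be made, and C7-N1 is the bond that breaks. You read both off this reaction: `C=[C:7]([N:5]=[C:2](O)O)[NH2:1]>>C=[C:7]=[N:5][C:2](O)(O)[NH2:1]`. The steps of one class all share one pattern of changing bonds between the same elements; in this step a carbon-nitrogen bond forms, a carbon-nitrogen bond breaks, a carbon-nitrogen single bond becomes a double bond and a carbon-nitrogen double bond becomes a single bond; the members are steps that start from one molecule, taken from a public data set and computed anew. For the class it counts which bonds change and which of them share an atom, nothing else in the molecule; no member has more than 10 non-hydrogen atoms. What do you have in the reactant? It is an open chain in which C7 bears three groups: a methylene end on a double bond, the amino group of N1, and N5 on a single bond. N5 carries a double bond to C2, and C2 also bears two hydroxyl groups. Where does the amino group end up? On C2: C7-N1 breaks, and in the same step C2-N1 forms. What becomes of the two bonds at N5? C2-N5 drops to a single bond, and C7-N5 rises to a double bond. How many atoms take part in the change? Four, namely N1, C2, N5 and C7, and at the saddle point these reacting atoms form a ring of four atoms. What is new in the product? C7 now bears two double bonds, one to the methylene carbon and one to N5, and C2 bears N1 beside its two hydroxyl groups. One level throughout, B3LYP-D3(BJ)/def2-SVP, gas phase, geometries and harmonic frequencies included; in this class one molecule passes through the saddle point; each barrier is taken from the minimum at the reactant end of the path. Vibrations keep half a quantum each even at absolute zero: the zero-point energy; its change on the way to the saddle point goes into the barrier. A correction of -3.0 kcal/mol leads from this step's barrier of 61.0 kcal/mol in electronic energy to 58.0 kcal/mol with zero-point energy. Over 99 counted steps of the class: a median correction of -1.6 kcal/mol, -2.5 kcal/mol to -0.8 kcal/mol for four in five; this step's correction lies under that range. For a further step of the class: its electronic barrier less 1.6 kcal/mol, margin 0.9 kcal/mol: enough in at least four of five counted steps. What the median correction gives here, 59.4 kcal/mol, misses the computed 58.0 kcal/mol by 1.4 kcal/mol: outside the margin.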